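`C[C@@:3]1(C(F)F)[CH:9]=[CH:1][O:6]1`

Let us begin with what stays the same in both reactions. You have a four-membered ring made of O6, C1, C9 and C3, and C3 carries a methyl group. The ring opens in one step: O6-C3 breaks, O6-C1 rises to a double bond, C9-C3 rises to a double bond, and C1-C9 drops to a single bond. What you get is an open chain with a carbon-carbon double bond next to a carbonyl group.

So what has been changed? One group, the second substituent on C3. In `C[C@@:3]1(C(F)F)[CH:9]=[CH:1][O:6]1` that substituent is a difluoromethyl group, which reaches C3 through a carbon atom. In `C[C@:3]1(F)[CH:9]=[CH:1][O:6]1` it is a fluoro group, which reaches C3 through its fluorine atom. Notice where this sits: directly on a reacting atom, the very carbon that loses its bond to O6. You cannot ask for a closer position in this ring.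

That leaves you with some open questions. Does this exchange move the barrier, and in which direction? What happens at the transition state of each member? And where does each reaction end?

Take the barrier now. For all the energies that come, barriers are counted from the reactant at its lowest located minimum; unless something else is named they are given in electronic energy, in the gas phase, at ωB97M-V/def2-TZVP//B3LYP-D3(BJ)/def2-SVP. In the calculation, going from the difluoromethyl member to the fluoro member raises the barrier in electronic energy above the reactant at its lowest located minimum at ωB97M-V/def2-TZVP//B3LYP-D3(BJ)/def2-SVP in the gas phase by 1.4 kcal/mol, from 27.7 kcal/mol to 29.1 kcal/mol.

Now look at the two transition states, one beside the other. Throughout, the charges are IAO charges and the bond orders are of Wiberg's kind, in the IAO basis, at B3LYP-D3(BJ)/def2-SVP. Which bond do you ask about at the start? The one that touches the changed carbon. How far has O6-C3 come? Here the share of its change in bond order that O6-C3 has made at the transition state of the fluoro member, 60%, is larger than that at the transition state of the difluoromethyl member, 52%. And where does each saddle point stand along the path? The computed answer is that the transition state is central in both members.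

What charge sits at the two ends of the breaking bond? Take C3, the carbon that carries the group you changed: the charge on C3 at the transition state of the fluoro member, 0.52 e, is more positive than that at the transition state of the difluoromethyl member, 0.22 e. At the other end, the charge on O6 at the transition state of the difluoromethyl member, -0.44 e, is more positive than that at the transition state of the fluoro member, -0.47 e.

Now go on to the open chains at the end of the step. How do the two reactions compare there? The calculation has it that the reaction energy in electronic energy between the separate, relaxed molecules of the two sides at ωB97M-V/def2-TZVP//B3LYP-D3(BJ)/def2-SVP in the gas phase for the difluoromethyl member, -19.4 kcal/mol, is higher than that for the fluoro member, -22.0 kcal/mol.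

One more comparison of the two barriers remains for you to weigh: the barrier in electronic energy above the reactant at its lowest located minimum at B3LYP-D3(BJ)/def2-SVP in the gas phase for the difluoromethyl member, 24.8 kcal/mol, and that for the fluoro member, 25.4 kcal/mol, are about the same.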